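Two bonds have to be made in `CC(=O)[N-:1][N+:5](C)=[CH2:4].C[Se][CH:2]=[CH2:3]>>C[Se][C@H:2]1[CH2:4][N:5](C)[N:1](C(C)=O)[CH2:3]1`: C4-C2 and N1-C3. The step drawn here, read from left to right, is a 1,3-dipolar cycloaddition of an azomethine imine to an alkene. The dipole `[CH2:4]=[N+:5](C)[N-:1]C(C)=O` is a chain of three atoms: N1, N5 and C4. N1 carries the formal negative charge and an acetyl group. N5, the middle atom, carries the formal positive charge and a methyl group, and a double bond joins it to C4, a methylene end. The alkene `[CH2:3]=[CH:2][Se]C` has two carbons: C2 bears a methylseleno group and one hydrogen, and C3 is a methylene end. The new bond C4-C2 joins the carbon end of the dipole to the selenium-bearing carbon, and the new bond N1-C3 joins the anionic nitrogen to the terminal carbon of the alkene. C4-N5 drops to a single bond, and C2-C3 drops to a single bond. The transition state has the exo shape, with the methylseleno group as the reference group. The product `C[Se][C@H:2]1[CH2:4][N:5](C)[N:1](C(C)=O)[CH2:3]1` is a five-membered ring with two neighbouring nitrogens and no formal charges. In it C2 is a stereocentre bearing selenium and hydrogen, and C3 and C4 are ring methylene groups.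

In this class two molecules meet at the saddle point; level, geometries and harmonic frequencies: B3LYP-D3(BJ)/def2-SVP; ideal gases, 298.15 K, 1 atm each; barriers count from the separated molecules. To the electronic barrier are added the changes in zero-point energy and thermal enthalpy and the entropy term, which is minus the temperature times the change in entropy. This step's barrier goes from 8.2 kcal/mol in electronic energy to 22.4 kcal/mol in free energy: by +14.2 kcal/mol. At the saddle point the two partners travel and tumble as one body; the free motion that is lost shows in the entropy term, +13.3 kcal/mol by itself. +14.6 kcal/mol is the median correction over 101 of the class's steps, and +13.8 kcal/mol to +15.4 kcal/mol holds four in five of them; the step told here lies inside that range. An estimate for a further step of the class: its electronic barrier and 14.6 kcal/mol on top, give or take 0.8 kcal/mol; at least four counted steps in five bear that out. Here: 8.2 kcal/mol plus 14.6 kcal/mol makes 22.8 kcal/mol, against 22.4 kcal/mol computed: 0.4 kcal/mol apart, inside the margin.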